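The question: which bonds change in `C=[C:2]=[CH2:4].[H]/N=[CH:6]\[C:1](=O)CN>>[H]/N=[CH:6]\[C:2](=C)[CH2:4][C:1](=O)CN`, and what does the calculation give for its barrier? In `C=[C:2]=[CH2:4]`, allene, the central carbon C2 bears two double bonds, one to the methylene end C4 and one to the other methylene end. In `[H]/N=[CH:6]\[C:1](=O)CN` the imine carbon C6 bears one hydrogen and a double bond to a nitrogen with its own hydrogen, and it is singly bonded to the ketone carbon C1, which bears the carbonyl oxygen and an aminomethyl group. A class here gathers steps in which the same bonds change; in this step two carbon-carbon bonds form, a carbon-carbon bond breaks and a carbon-carbon double bond becomes a single bond; its fellow members are steps that start from two molecules, from a public data set, recomputed here. In the steps of one class the same bonds change and the same ones share an atom; the members have at most 10 non-hydrogen atoms. The reacting bond of the allene is C4-C2, and the reacting bond of the other molecule is C1-C6, the single bond between the ketone carbon and the imine carbon. C1-C6 breaks. C4-C1 forms, joining the methylene end to the ketone carbon, and C2-C6 forms, joining the central allene carbon to the imine carbon. C4-C2 drops to a single bond. At the saddle point the reacting atoms C1, C4, C2 and C6 form a ring of four atoms. In the product C1 bears the methylene C4 where it bore C6, C6 bears C2 where it bore C1, and C2 has three carbon neighbours. B3LYP-D3(BJ)/def2-SVP, gas phase, for energies, geometries and harmonic frequencies alike; in this class two molecules meet at the saddle point, and both barriers count from the separated molecules. The energy that vibrations keep at absolute zero, the zero-point energy, differs between starting point and saddle point: that difference is added to the electronic barrier. This step's barrier: 58.7 kcal/mol in electronic energy, 59.5 kcal/mol with zero-point energy; the correction is +0.8 kcal/mol. In the 186 steps counted for this class the median correction is +0.9 kcal/mol, four in five from +0.1 kcal/mol to +1.5 kcal/mol; this step's correction lies inside that range. The rule to carry over: electronic barrier plus 0.9 kcal/mol gives the barrier with zero-point energy, within 0.8 kcal/mol for at least four in five counted steps. Tried on this step: 58.7 kcal/mol and 0.9 kcal/mol add up to 59.6 kcal/mol; the calculation gives 59.5 kcal/mol: 0.1 kcal/mol off, inside the margin.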